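As drawn in `O=[N+]([O-])c1cccc([C:5]([O:2][CH2:9][C:3]#[CH:4])=[CH2:7])c1>>O=[N+]([O-])c1cccc([C:5](=[O:2])[CH2:7][CH:4]=[C:3]=[CH2:9])c1`, C5 bears three groups: the ether oxygen O2, a terminal methylene carbon C7 held by a double bond, and a benzene ring with a nitro group meta to C5. O2 is bonded in turn to the methylene carbon C9, and C9 bears an alkyne whose inner carbon is C3 and whose end carbon C4 carries one hydrogen. The reactant is an enol ether with a propargyl group on its oxygen.

As drawn, from left to right, this step is a propargyl Claisen-type [3,3]-sigmatropic rearrangement to an allene.

The new carbon-carbon bond C7-C4 forms between the methylene end of the enol ether and the hydrogen-bearing end of the alkyne, and O2-C9 breaks. C7, C5, O2, C9, C3 and C4 are the reacting atoms, and at the saddle point they form a ring of six atoms. C5-O2 rises to a double bond and C7-C5 drops to a single bond. C3-C4, a triple bond in the reactant, is a double bond in the product, and C9-C3 rises to a double bond. What is new in the product `[CH2:9]=[C:3]=[CH:4][CH2:7][C:5](=[O:2])c1cccc([N+](=O)[O-])c1` is a ketone at C5 and an allene running from C4 through C3 to C9, with C7 now a methylene link between the carbonyl carbon and C4.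

On geometries from B3LYP-D3(BJ)/def2-SVP throughout: electronic energies in the gas phase, with barriers from the reactant at its lowest located minimum. 30.2 kcal/mol at M06-2X/def2-TZVP, 29.2 kcal/mol at ωB97M-V/def2-TZVP: this step's barrier moves by -1.0 kcal/mol between the two. Computed alike, 204 steps of its class show a median move of -1.3 kcal/mol; the middle eight tenths reach from -1.7 kcal/mol to -0.8 kcal/mol: this step lies inside that span. The barrier at ωB97M-V/def2-TZVP of a next step computed alike is estimated by its barrier at M06-2X/def2-TZVP with the class's median added, give or take 0.5 kcal/mol: the sum lay that near in eight of ten or more of the steps counted. Left as they are, this step's two barriers are 1.0 kcal/mol apart; the sum comes to 28.9 kcal/mol with the median, 0.3 kcal/mol away: within the allowance. The 204 steps counted include this step.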